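Which bond gives way in `c1cc([C@@H:8]2[N:4]=[CH:2][CH2:7]2)co1>>c1cc(/[CH:8]=[N:4]/[CH:2]=[CH2:7])co1`, and what does that cost?

The step drawn here, read from left to right, is a four-electron ring opening of a 1-azetine.

Read from the drawing, the reactant holds a four-membered ring of C8, N4, C2 and C7. C8 bears the furan ring and one hydrogen, C7 is a methylene group, and C2 bears one hydrogen and a double bond to N4. The product has no such ring: the same four atoms form an open chain, with the furan ring still on C8 and C7 now a methylene end. One bond breaks, C7-C8, and no new bond forms between atoms that were apart. N4-C8 rises to a double bond, C7-C2 rises to a double bond, and C2-N4 drops to a single bond. Several questions arise from this drawing. How long is C7-C8 at the saddle point? Have the three bonds that change order moved in the same measure as the bond that breaks? Does charge gather on either end of the breaking bond?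

The optimised path starts with a C7-C8 distance of 1.57 Å at the reactant end of the path and passes through a C7-C8 distance of 2.09 Å at the transition state. For the terms used next, charges are IAO charges and bond orders are Wiberg bond orders in the IAO basis, at B3LYP-D3(BJ)/def2-SVP. The breaking bond has a bond order of 0.57 for C7-C8 at the transition state, and C7-C8 has made 44% of its change in bond order. Its three partners in the change stand at a bond order of 1.30 for C7-C2, a bond order of 1.25 for N4-C8 and a bond order of 1.64 for C2-N4. Where between reactant and product does this structure lie? The transition state is central, and the path has a single stage.

Now the two ends of the breaking bond. The methylene end shows a charge of -0.29 e on C7 at the reactant end of the path and then a charge of -0.36 e on C7 at the transition state. The carbon bearing the furan ring shows a charge of 0.02 e on C8 at the reactant end of the path and then a charge of 0.03 e on C8 at the transition state.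

How high is the saddle point? For this question and those behind it, energies are given in free energy (harmonic, 1 M) at ωB97M-V/def2-TZVP//B3LYP-D3(BJ)/def2-SVP in the gas phase, unless something else is named, and a barrier is counted from the reactant at its lowest located minimum. In the calculation, on the geometries optimised at B3LYP-D3(BJ)/def2-SVP, the saddle point's and those of the minima on both sides, the barrier in free energy (harmonic, 1 M) above the reactant at its lowest located minimum in the gas phase comes to 24.8 kcal/mol at B3LYP-D3(BJ)/def2-SVP, 25.1 kcal/mol at B3LYP/6-31G(d), 28.2 kcal/mol at M06-2X/6-311+G(d,p), 29.4 kcal/mol at ωB97X-D/6-311+G(d,p) and 28.7 kcal/mol at ωB97M-V/def2-TZVP. Does a surrounding medium alter that height? Going from the gas phase to the SMD (solvation model based on density) continuum model of acetonitrile at B3LYP-D3(BJ)/def2-SVP, in electronic energy, raises the barrier, counted from the reactant at its lowest located minimum, by 1.2 kcal/mol. For the other medium, going from the gas phase to the SMD (solvation model based on density) continuum model of toluene at B3LYP-D3(BJ)/def2-SVP, in electronic energy, moves the barrier, counted from the reactant at its lowest located minimum, by 1.0 kcal/mol, which counts as about the same.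

Where does the step end? The open chain stands at a -10.4 kcal/mol reaction energy in free energy (harmonic, 1 M) between the separate, relaxed molecules of the two sides at ωB97M-V/def2-TZVP//B3LYP-D3(BJ)/def2-SVP in the gas phase.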